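`C[Si](C)(C)C[C:3]1=[CH:9][CH2:4]O[CH2:1]1`

The bond H4-H1 forms and the bonds H4-C4 and C1-H1 break in the reaction `C[Si](C)(C)C[C:3]1=[CH:9][CH2:4]O[CH2:1]1>>C[Si](C)(C)C[c:3]1[cH:9][cH:4]o[cH:1]1.[H][H]`. The step drawn here, read from left to right, is a loss of dihydrogen from a five-membered ring (a 1,4-elimination across the ring).

The reactant is a five-membered ring of four carbons and one oxygen, with one carbon-carbon double bond in the ring and a trimethylsilylmethyl group as its only substituent. Read around the ring from the oxygen, the atoms run C1, C3, C9 and C4, and C4 closes the ring back to the oxygen. C1 and C4 are the two ring carbons bonded to the oxygen, and each of them bears two hydrogens as drawn. One hydrogen on each is named after its carbon: H1 stands on C1 and H4 stands on C4. C3 and C9 are joined by the ring double bond. C3 bears the substituent and no hydrogen, while C9 bears one hydrogen. The substituent is attached to C3 through a methylene carbon, and that methylene carbon is bonded to a silicon atom with three methyl groups. The silicon atom stands two bonds away from C3. C3 is a direct neighbour of C1, whereas C9 lies between C3 and C4, so the substituent sits next to one of the two carbons that lose hydrogen.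

In the step, H4-C4 breaks, C1-H1 breaks, and the new bond H4-H1 forms between the two named hydrogens. Two bonds break and one forms. The bonds to the ring oxygen stay out of these changes, and the ring stays closed. The products are dihydrogen and a furan that keeps the trimethylsilylmethyl group on C3, and each of C1 and C4 retains one hydrogen. With the furan drawn in localised bonds, C4-C9 rises to a double bond, C3-C1 rises to a double bond and C9-C3 drops to a single bond. The ring of the product holds two carbon-carbon double bonds where the ring of the reactant holds one. The silicon atom and its three methyl groups appear unchanged in the furan, and every species as drawn is neutral.

Counted from the minimum at the reactant end of the path, the energies are electronic, at B3LYP-D3(BJ)/def2-SVP in the gas phase; how far a bond has come is measured by the share made of its change in Wiberg bond order from end to end of the path. This step's barrier is 50.3 kcal/mol and its reaction energy +12.3 kcal/mol. At the saddle point H4-H1 measures 1.07 Å (bond order 0.42), H4-C4 measures 1.51 Å (bond order 0.47) and C1-H1 measures 1.51 Å (bond order 0.46). At the saddle point the three forming and breaking bonds have come 47% of their way on the mean; its class, 128 steps computed alike, has a median of 47%, with eight of ten from 45% to 55%: this step lies inside that span. Up to a reaction energy of +10.1 kcal/mol, their median, these steps make up the less uphill half, with saddle points at a median of 45%; the other half at 48%: in this class the bonds have come less far at the saddle points of the less uphill steps; this step is of the more uphill half. Three classes computed alike, in the order of their median reaction energies, each with that median and with the median of how far the bonds have come at its saddle points: 223 steps of the kind a 1,3-dipolar cycloaddition of a nitrone to an alkyne: -43.3 kcal/mol, 31%; 614 steps of the kind a hetero-Diels-Alder reaction of a diene with a heterodienophile: -15.4 kcal/mol, 43%; this step's own class, 128 steps: +10.1 kcal/mol, 47%. Within 8 points of the median of this step's class: there lie eight of ten or more of its steps, and so much a next step of the class has to allow for; less far the less uphill that next step is.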